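I read the drawn structures and commit to each step. The first reactant is `C[C:5](O)=[O:1]`. C5 carries a methyl group and a hydroxyl group, and it is double-bonded to O1. The second reactant is `C[C:6]#[C:8]N`. A triple bond joins C6 and C8. C6 carries a methyl group and C8 carries an amino group. I mark four atoms: C5, O1, C6 and C8.

The carbon-oxygen double bond can add across the triple bond in two ways. I write one of them down, channel 2: `C[C:5](O)=[O:1].C[C:6]#[C:8]N>>C[C:6]1=[C:8](N)[O:1][C:5]1(C)O`. Here C5-C6 forms and O1-C8 forms. In this product the amino group and O1 both sit on C8. The other is channel 1: `C[C:5](O)=[O:1].C[C:6]#[C:8]N>>C[C:6]1=[C:8](N)[C:5](C)(O)[O:1]1`. Here C5-C8 forms and O1-C6 forms. In this product O1 sits on C6, beside the methyl group, and C5 is bonded to C8, beside the amino group. I check the two drawn products. In both, C5 and O1 are joined by a single bond, and C6 and C8 by a double bond. Each drawn product holds a ring of four atoms. The same atoms react in both channels, and the pairing is what differs.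

What would one expect from the structures alone? The forecaster reasoned that the amino group on C8 would feed its lone pair into the triple bond. It reasoned that C6 would then be the electron-rich carbon, and that C8 could carry positive charge. The forecaster expected C5 to be the electrophilic atom and O1 the nucleophilic one. It argued that channel 2 would pair these atoms as matched partners. It thought that channel 1 would reverse the match, with only a methyl group to support the charge on C6. The forecaster expected that channel 2 would have the lower barrier, and it guessed a figure for the gap.

Unless something else is named, an energy here is an electronic energy at B3LYP-D3/TZVP in the gas phase, and a barrier is counted from the separate reactants, each as the data set optimised it on its own. The energies are the RGD1 data set's own, at B3LYP-D3/TZVP; the set assigned each saddle point to its reaction with a trained classifier and reports no path followed from any of them at a DFT level; bond orders and charges are ours, at B3LYP-D3(BJ)/def2-SVP on the data set's geometries. The blind forecast that channel 2 would have the lower barrier holds: the barrier in electronic energy at B3LYP-D3/TZVP in the gas phase (above the separate reactants, each as the data set optimised it on its own) on channel 1, 48.4 kcal/mol, is higher than that on channel 2, 40.6 kcal/mol. As to the size of that difference: the blind forecast of 9.0 kcal/mol for the gap by which channel 2 would lie below the other, both barriers taken in electronic energy at B3LYP-D3/TZVP in the gas phase (above the separate reactants, each as the data set optimised it on its own), came out 1.2 kcal/mol too large, which counts as a hit.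

I write the difference down plainly. The barrier in electronic energy at B3LYP-D3/TZVP in the gas phase (above the separate reactants, each as the data set optimised it on its own) of channel 2 lies 7.8 kcal/mol below that of channel 1. No winner is named among these channels: the data set holds further channels from this reactant that are not told here.

Now I compare the two products with the reactants. For this pair: the reaction energy in electronic energy at B3LYP-D3/TZVP in the gas phase (between the molecules of the two sides, each as the data set optimised it on its own) on channel 1, -1.5 kcal/mol, is higher than that on channel 2, -7.0 kcal/mol.

Next I go to the saddle points. By bond order is meant the Wiberg bond order in the IAO basis, by charge the IAO charge, at B3LYP-D3(BJ)/def2-SVP on the data set's geometries. At each saddle point the reacting atoms form a ring of four atoms. One question is how far the forming bonds have come. I take the two forming bonds of each channel as a pair: the mean share of their change in bond order that the two forming bonds have made at the transition state of channel 1, 38%, and that at the transition state of channel 2, 40%, are about the same. Then I split each pair. C5-C6 is further along than O1-C8 at the transition state of channel 2. At the transition state of channel 1, C5-C8 is further along than O1-C6. How even is each pair? The synchronicity at the transition state of channel 1, 0.61, is larger than that at the transition state of channel 2, 0.27. Where does each saddle point stand between its reactants and its product? The transition state of channel 1 is early, and the transition state of channel 2 is central.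

Now the charges, atom by atom. I begin with the two carbons of the triple bond, naming the one that meets O1 before the other. Channel 2 shows a charge of 0.24 e on C8 at the transition state of channel 2 and a charge of -0.04 e on C6. Channel 1 shows a charge of 0.13 e on C6 at the transition state of channel 1 and a charge of -0.02 e on C8. I turn to the carbonyl carbon. The charge on C5 at the transition state of channel 1, 0.54 e, is more positive than that at the transition state of channel 2, 0.49 e. I turn to its oxygen. The charge on O1 at the transition state of channel 1, -0.66 e, is more positive than that at the transition state of channel 2, -0.72 e. Does the barrier go with the charge on O1 in this pair? In this pair the lower barrier in electronic energy at B3LYP-D3/TZVP in the gas phase goes with the more negative charge on O1 at the transition state.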